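`C/[CH:3]=[CH:2]/[CH:7]=[CH:6]/C#N.C[CH:9]=[O:5]>>C[C@@H:3]1[CH:2]=[CH:7][C@H:6](C#N)[C@@H:9](C)[O:5]1`

`C/[CH:3]=[CH:2]/[CH:7]=[CH:6]/Cl.C[CH:9]=[O:5]>>C[C@H:3]1[CH:2]=[CH:7][C@@H:6](Cl)[C@H:9](C)[O:5]1`

Taken from left to right as drawn, the one reaction is a hetero-Diels-Alder reaction of a diene with a heterodienophile and so is the other.

Same in the cyano member and the chloro member: the left-hand side holds acetaldehyde, with its double bond C9-O5 and a methyl group on C9, plus an open chain in which C3, C2, C7 and C6 are the labelled carbons, with double bonds C2-C3 and C6-C7 and a methyl group on C3. The right-hand side is one molecule in each member, a six-membered ring of C3, C2, C7, C6, C9 and O5. Two bonds are new there: C6-C9 forms, and C3-O5 forms. O5 now links C3 and C9, so the ring is closed. Of the drawn double bonds, C9-O5 drops to a single bond, C2-C3 drops to a single bond, and C6-C7 drops to a single bond. C7-C2 rises to a double bond. The one changed group stands on C6: a cyano group in the cyano member, a chlorine atom in the chloro member. On the left-hand side C6 is the chain carbon of the C6-C7 double bond, at the far end from C3. On the right-hand side C6 is the ring carbon bonded to C9 and C7. On both sides, then, the group sits directly on an atom whose bonds change.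

A reaction energy is, for both members, the difference between the separate, relaxed molecules of the two sides, left-hand side subtracted from right-hand side; reactants and products keep their gas-phase structures, and the solvent model is applied to these in a single-point calculation; reaction energies are ranked with their signs, the more negative being the lower, and not ranked at 1.0 kcal/mol or less apart; what is compared throughout is the electronic reaction energy at B3LYP-D3(BJ)/def2-SVP.

For the reaction energy in the gas phase the calculation returns -20.6 kcal/mol for the cyano member and -26.4 kcal/mol for the chloro member, so that the chloro member lies 5.8 kcal/mol lower.

Taken in a conductor-like polarizable continuum model of acetonitrile, the reaction energy is -16.8 kcal/mol in the cyano member's case and -23.7 kcal/mol in the chloro member's; the two differ by 6.9 kcal/mol, with the chloro member the lower.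

On paper, the chloro member's reaction forwards and the cyano member's backwards add up to an exchange, whose energy is the chloro member's reaction energy less the cyano member's.

The step from the gas phase to the conductor-like model of acetonitrile changes the reaction energy of the cyano member by +3.8 kcal/mol and that of the chloro member by +2.7 kcal/mol: the difference goes from -5.8 kcal/mol to -6.9 kcal/mol, a change of 1.1 kcal/mol.

Within the class (479 counted pairs from 470 reactions), the median sizes are 2.1 kcal/mol for the shift of a reaction energy and 0.6 kcal/mol for the change of a difference; in eight pairs out of ten the change stays at 1.3 kcal/mol or less; for the 337 pairs that can be ranked in the gas phase, the ranking in the conductor-like model of acetonitrile is the same in 318, reversed in 1 and too close to call in 18; that count includes this pair.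

For a pair of the class that was not counted, take the difference as it stands in the gas phase and use that value in the conductor-like model of acetonitrile: eight pairs out of ten stay within 1.3 kcal/mol; in 318 of the 337 ranked pairs the lower member stays the same; the 0.6 kcal/mol of a difference compares with 2.1 kcal/mol for a reaction energy on its own: at least double; the counts compare one setting with the other and give no verdict on the continuum model.

This pair: a change of 1.1 kcal/mol in the difference, within the 1.3 kcal/mol that covers eight pairs in ten; the chloro member stays the lower member, in the gas phase and in the conductor-like model of acetonitrile.

How often such an estimate holds was counted on some computed cases of the class; for further cases it may hold less often.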